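The forecaster saw two drawn structures, the list of bonds that change, and the method to be used. It saw no energy, no length and no optimised geometry. The reactant is `CC(C)(CO)NO`, written with labels as `C[C:9](C)([NH:6][OH:3])[CH2:1]O`, and the product is `CC(C)(O)NCO`.

Reading the drawings is simple enough. C9 is the carbon that carries two methyl groups, the hydroxymethyl carbon C1 and the nitrogen N6. N6 in turn carries the hydroxyl oxygen O3. In the product the two groups have swapped places. C9-C1 breaks and C1-N6 forms, so the hydroxymethyl group ends up on nitrogen. N6-O3 breaks and C9-O3 forms, so the hydroxyl group ends up on the carbon with the two methyl groups. The link between C9 and N6 is drawn the same on both sides. The reacting atoms form a ring of four atoms at the saddle point.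

The forecaster pictured a double shift in which both groups would pass through bridging positions with poor overlap. It reasoned that such a four-centre exchange should be costly in itself. The forecaster argued that C9 could carry developing positive character when its bond to C1 loosens, and that the nitrogen lone pair might help O3 to leave and C1 to arrive. The forecaster thought these features would take something off the cost, but it expected no dramatic relief. For the geometry, the forecaster expected both breaking bonds to be stretched yet still partly intact at the saddle point. It guessed that the nitrogen-oxygen distance would be somewhat the shorter of the two, since the forecaster judged that bond to start shorter and weaker. The forecaster reasoned that the tight ring should force both bonds to be broken to a like degree at once, so it expected a central transition state.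

Now the computed geometry, starting with the bonds that have to go. In the reactant the optimised structure has C9-C1 measuring 1.54 Å at the reactant end of the path and N6-O3 measuring 1.42 Å. At the saddle point the carbon-carbon link appears as C9-C1 measuring 2.25 Å at the transition state. On that distance, the forecast of 2.05 Å for C9-C1 came out 0.20 Å too short. The bond from nitrogen to oxygen comes next, with N6-O3 measuring 2.07 Å. The forecast of 1.85 Å for N6-O3 came out 0.22 Å too short. The two new contacts are found as C1-N6 measuring 2.09 Å and C9-O3 measuring 2.25 Å. The vibration that carries the molecule over the top has a single imaginary frequency of 872i cm-1.

How far has each bond come at that point? A word on the bookkeeping: the charges are IAO charges and the bond orders are of Wiberg's kind, in the IAO basis, at B3LYP-D3(BJ)/def2-SVP. For the bonds being given up, C9-C1 stands at 74% of its change in bond order at the transition state, and N6-O3 stands at 72% of its change in bond order. For the bonds being made, C1-N6 stands at 30% of its change in bond order, and C9-O3 stands at 16% of its change in bond order. Over the whole set, on average the four forming and breaking bonds stand at 48% of their change in bond order. As to where the saddle point sits, the blind forecast that the transition state would be central holds: the transition state is central.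

The oxygen in transit can also be followed through its charge. The analysis assigns a charge of -0.46 e on O3 at the reactant end of the path and then a charge of -0.78 e on O3 at the transition state. The carbon that receives it has a charge of 0.13 e on C9 at the reactant end of the path and a charge of 0.31 e on C9 at the transition state.

That leaves the energies, and the convention for them is this: unless something else is named, an energy here is an electronic energy at ωB97M-V/def2-TZVP on geometries from B3LYP-D3(BJ)/def2-SVP in the gas phase, and a barrier is counted from the minimum at the reactant end of the path. Between the two ends the swap has a reaction energy in electronic energy between the minima at the two ends of the path at ωB97M-V/def2-TZVP//B3LYP-D3(BJ)/def2-SVP in the gas phase that comes to -33.7 kcal/mol. The geometry method itself returns an 80.7 kcal/mol barrier in electronic energy above the minimum at the reactant end of the path at B3LYP-D3(BJ)/def2-SVP in the gas phase. A second functional on the same structures yields an 88.4 kcal/mol barrier in electronic energy above the minimum at the reactant end of the path at M06-2X/def2-TZVP//B3LYP-D3(BJ)/def2-SVP in the gas phase. The reference method finds an 86.2 kcal/mol barrier in electronic energy above the minimum at the reactant end of the path at ωB97M-V/def2-TZVP//B3LYP-D3(BJ)/def2-SVP in the gas phase. For the height of the climb, the blind forecast of 57.0 kcal/mol for the barrier in electronic energy above the minimum at the reactant end of the path at ωB97M-V/def2-TZVP//B3LYP-D3(BJ)/def2-SVP in the gas phase came out 29.2 kcal/mol too low.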